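Student: How close can one get to the saddle point of this fragmentation by looking at the drawing alone?

Let us begin with what the forecaster could see. It had the drawn reaction, `C[CH:5]([OH:7])[C:9](=O)[O:2][CH:4]=[O:8]>>C[CH:5]=[O:7].O=[C:9]1[O:2][CH:4]1[OH:8]`, the list of bonds that change, and the level and medium that were asked about. It had no energy, no length and no bond order from any calculation.

The drawing itself says a good deal. The reactant `C[CH:5]([OH:7])[C:9](=O)[O:2][CH:4]=[O:8]` carries a hydroxyl group on C5, and C5 is joined to the carbonyl carbon C9. From C9 the chain goes through O2 to the formyl carbon C4, which bears O8. In the step, H7 leaves the hydroxyl oxygen, so O7-H7 breaks, and O8-H7 forms. C5-C9 breaks, which sets free `C[CH:5]=[O:7]`, and C5-O7 rises to a double bond. C9-C4 forms, and C4-O8 drops to a single bond. The second product, `O=C1OC1O`, is a three-membered ring with a hydroxyl group on it.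

From there the forecaster reasoned toward the barrier. It reasoned that closing so small a ring with a carbonyl carbon in it should cost a great deal. The forecaster thought that the methyl group on C5 would help the new carbonyl only weakly. It reasoned that no lone pair would be placed to ease what builds up on C9 as its bond to C5 stretches. The hydrogen was expected to travel an awkward way between two oxygens several atoms apart. The forecaster concluded that the barrier should lie above what anhydrides usually show. The forecaster judged the step to be strongly unfavourable in energy and inferred that the saddle point should look like the products. It therefore expected C9-C4 to be drawing toward a normal single bond, and it expected H7 to sit nearer O8 than O7.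

Now the calculation, starting with the geometry of the saddle point. Six of the seven named atoms form a ring there, and the optimised structure has a single imaginary frequency of 768i cm-1. For the ring-closing bond it shows a C9-C4 distance of 1.75 Å at the transition state, against a C9-C4 distance of 1.46 Å at the product end of the path. The blind forecast of 1.95 Å for C9-C4 at the transition state is 0.20 Å longer than the calculated value. The hydrogen comes next: the computed structure has an O8-H7 distance of 1.35 Å and an O7-H7 distance of 1.08 Å. On the new bond to hydrogen, the forecast of 1.15 Å for O8-H7 is 0.20 Å shorter than the calculated value. The bond that releases the aldehyde stands at a C5-C9 distance of 2.30 Å, starting from a C5-C9 distance of 1.53 Å at the reactant end of the path.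

How high is the climb? A word on conventions: the level is ωB97M-V/def2-TZVP//B3LYP-D3(BJ)/def2-SVP in the gas phase and the energies are given in electronic energy, unless something else is named; a barrier is counted from the minimum at the reactant end of the path. Two other functionals can be set beside this one, and on the geometries optimised at B3LYP-D3(BJ)/def2-SVP, the saddle point's and those of the minima on both sides, the barrier in electronic energy above the minimum at the reactant end of the path in the gas phase comes to 72.5 kcal/mol at B3LYP-D3(BJ)/def2-SVP, 74.1 kcal/mol at M06-2X/def2-TZVP and 75.0 kcal/mol at ωB97M-V/def2-TZVP. As to its height, the blind forecast of 62.0 kcal/mol for the barrier in electronic energy above the minimum at the reactant end of the path at ωB97M-V/def2-TZVP//B3LYP-D3(BJ)/def2-SVP in the gas phase lies 13.0 kcal/mol under the calculated value. The far side of the path lies at a reaction energy in electronic energy between the minima at the two ends of the path at ωB97M-V/def2-TZVP//B3LYP-D3(BJ)/def2-SVP in the gas phase that comes to 30.5 kcal/mol.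

What remains is how far the bonds have come at the top. For this, bond orders are Wiberg bond orders in the IAO basis and charges are IAO charges, at B3LYP-D3(BJ)/def2-SVP. Among the heavy atoms, C5-C9 has made 73% of its change in bond order at the transition state, and C9-C4 has made 56% of its change in bond order. For the hydrogen, O7-H7 has made 35% of its change in bond order, and O8-H7 has made 33% of its change in bond order. Over the whole set, on average the four forming and breaking bonds stand at 49% of their change in bond order. Regarding the place of the saddle point on the path, the blind forecast that the transition state would be late does not hold: the saddle point is central.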